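Question: for the addition of `[CH2:5]=[C:7]=O` to `O=[C:8](O)[CH:4](O)O`, giving `O=C(O)CC(=O)C(O)O`, how high is the barrier, how long are the changing bonds at the saddle point, and where between the two sides does the saddle point stand?

On seeing the structures, the forecaster pictured the ketene slipping into the carbon-carbon single bond of the acid. It reasoned that three sigma bonds would have to change around a small ring of carbon atoms. The forecaster thought that the two hydroxyl groups on C4 should help that carbon approach the central ketene carbon C7. They were also expected to steady positive character on C4 as its bond to the carboxyl carbon loosens. The forecaster argued that the carboxyl group could take up negative character on C8 while that carbon is handed to the terminal ketene carbon C5. This help was expected to count for little against the cost of breaking a carbon-carbon bond that has nothing to release it. The forecaster concluded that the barrier should stand above what a simple addition to a ketene would cost. For the geometry, the forecaster expected the breaking bond to be stretched, and it expected the forming bond from C5 to C8 to be the longer of the two. The forecaster judged that making and breaking of bonds should have come about equally far, so that the transition state would be central.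

What can be read off the drawn structures is this. In the reactants C4 is bonded to C8, and C5 is joined to C7 by the double bond of the ketene. In the product C4-C7 is a new bond and C5-C8 is a new bond, while C4-C8 is lost. The double bond C5-C7 drops to a single bond. The reacting atoms C4, C7, C5 and C8 form a ring of four atoms at the transition state.

The RGD1 data set reports no path followed from this saddle point at a DFT level; it assigned the saddle point to this reaction with a trained classifier. The saddle point and the energies are the set's: electronic energies at B3LYP-D3/TZVP in the gas phase, each side as the set optimised it, each molecule on its own. Ours, at B3LYP-D3(BJ)/def2-SVP on the set's geometries, are the bond orders (Wiberg, IAO basis) and the IAO charges.

The geometry comes before the energies. For the bond that hands the carboxyl carbon to the ketene, the optimised saddle point has a C5-C8 distance of 1.59 Å at the transition state. The forecast of 2.20 Å for C5-C8 came out 0.61 Å too long. The bond within the acid shows a C4-C8 distance of 2.02 Å. On this length, the forecast of 2.05 Å for C4-C8 came out 0.03 Å too long, which counts as a hit. The remaining contact of the ring stands at a C4-C7 distance of 2.55 Å, with a C4-C7 bond order of 0.15. The former double bond of the ketene keeps a C5-C7 bond order of 1.16.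

How far has each bond come? In shares of the change in bond order, C5-C8 stands at 83% of its change in bond order, and C4-C8 stands at 50% of its change in bond order. For the third bond, C4-C7 stands at 16% of its change in bond order. Over the whole set, on average the three forming and breaking bonds stand at 49% of their change in bond order. As to the place of the saddle point between the two sides, the blind forecast that the transition state would be central holds: the saddle point is central.

Now the energies. Between reactants and product the calculation finds a reaction energy of -26.1 kcal/mol. The way back has a reverse barrier above the product that comes to 94.1 kcal/mol. In the forward direction the saddle point gives a barrier above the separate reactants that comes to 68.0 kcal/mol. Here the blind forecast of 48.0 kcal/mol for the barrier came out 20.0 kcal/mol too low.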